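`F/[CH:1]=[CH:3]/[CH:7]=[CH:8]\[CH:5]=[C:10](\c1ccccc1)[CH3:4]`

The bond to be made is H4-C1 and the bond to be broken is H4-C4, in the reaction `F/[CH:1]=[CH:3]/[CH:7]=[CH:8]\[CH:5]=[C:10](\c1ccccc1)[CH3:4]>>F[CH2:1]/[CH:3]=[CH:7]\[CH:8]=[CH:5]/[C:10](c1ccccc1)=[CH2:4]`. The step drawn here, read from left to right, is a [1,7]-sigmatropic hydrogen shift. The reactant is an open-chain triene that carries a fluorine atom and a phenyl ring. Its backbone is a chain of seven carbon atoms, read in the order C1, C3, C7, C8, C5, C10, C4. Along this chain C3-C1, C8-C7 and C10-C5 are drawn as double bonds, while C7-C3, C5-C8 and C4-C10 are drawn as single bonds. At one end of the chain, C1 bears the fluorine atom and one hydrogen. At the other end, C4 is a methyl group with three hydrogens, H4 among them, attached to C10, which also bears the phenyl ring. C3, C7, C8 and C5 each carry one hydrogen. The carbon skeleton stays whole: no carbon-carbon bond forms or breaks. Along the chain, C3-C1 drops to a single bond, C7-C3 rises to a double bond, C8-C7 drops to a single bond, C5-C8 rises to a double bond, C10-C5 drops to a single bond, and C4-C10 rises to a double bond. The phenyl ring takes part in none of these changes. In the product, C1 is a saturated carbon bearing the fluorine atom and two hydrogens, the former H4 among them, and C4 is a methylene end with two hydrogens. The geometries come from B3LYP-D3(BJ)/def2-SVP; the barriers, electronic energies in the gas phase, count from the reactant at its lowest located minimum. From B3LYP/def2-SVP to B3LYP-D3(BJ)/def2-SVP this step's barrier goes from 27.9 kcal/mol to 25.2 kcal/mol: by -2.7 kcal/mol. Eight of ten of the 151 steps of its class computed alike show a move between -5.0 kcal/mol and -0.9 kcal/mol, with a median of -2.3 kcal/mol: this step lies inside that span. What to allow for on a next step of this class computed alike: 2.7 kcal/mol around the barrier at B3LYP/def2-SVP with the class's median added, as in eight of ten or more of these steps. On this step itself 27.9 kcal/mol with the median added gives 25.6 kcal/mol, 0.4 kcal/mol from the 25.2 kcal/mol at B3LYP-D3(BJ)/def2-SVP: within that allowance.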